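The question is what barrier the hydrogen transfer in `CO/[C:3](=[C:9](\C)[CH-:10][N+:8](C)=[CH2:7])[CH3:1]>>CO[C:3](/[C:9](C)=[CH:10]\[N:8](C)[CH3:7])=[CH2:1]` has, and how far that number differs from level to level.

The bond H1-C7 has to form and the bond H1-C1 has to break. C1 is the methyl carbon on C3, which also bears the methoxy group, and C7 is the methylene carbon joined by a double bond to N8. Between them runs a chain of six atoms, counted with both ends: C1, C3, C9, C10, N8, C7. In the reactant C3-C9 is a double bond, C10 carries the formal negative charge and N8 the formal positive charge. The product is neutral, so the bonds of the chain have to change as well: C1-C3 rises to a double bond, C9-C10 rises to a double bond, C3-C9 drops to a single bond and N8-C7 drops to a single bond. The step drawn here, read from left to right, is a [1,6] shift of hydrogen from a methyl group, cis to the dipole on the far carbon of the vinyl group, to the methylene end of a vinyl azomethine ylide, giving an N-methyl-1-aminodiene.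

The saddle point and the minima on both sides were optimised at B3LYP-D3(BJ)/def2-SVP, and every other level is a single point on those geometries. How much does each of the other levels change the barrier? How high is the barrier at each level? And how do the two ends of the path stand to each other? What follows is electronic energy at B3LYP-D3(BJ)/def2-SVP in the gas phase, with each barrier counted from the minimum at the reactant end of the path, wherever nothing else is named.

The next level keeps the functional of the geometry's own level and changes its basis set. Going from B3LYP-D3(BJ)/def2-SVP to B3LYP-D3(BJ)/def2-TZVP//B3LYP-D3(BJ)/def2-SVP, in electronic energy in the gas phase, raises the barrier, counted from the minimum at the reactant end of the path, by 1.9 kcal/mol. The level after it keeps the basis set and changes the functional. Going from B3LYP-D3(BJ)/def2-SVP to PBE0-D3(BJ)/def2-SVP//B3LYP-D3(BJ)/def2-SVP, in electronic energy in the gas phase, lowers the barrier, counted from the minimum at the reactant end of the path, by 1.2 kcal/mol. Two levels remain, and each differs in functional and in basis set. Going from B3LYP-D3(BJ)/def2-SVP to M06-2X/6-311+G(d,p)//B3LYP-D3(BJ)/def2-SVP, in electronic energy in the gas phase, raises the barrier, counted from the minimum at the reactant end of the path, by 2.3 kcal/mol. Going from B3LYP-D3(BJ)/def2-SVP to ωB97X-D/def2-TZVP//B3LYP-D3(BJ)/def2-SVP, in electronic energy in the gas phase, raises the barrier, counted from the minimum at the reactant end of the path, by 2.1 kcal/mol.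

Now the barriers themselves, in the same order of levels. The hydrogen transfer starts from a barrier of 2.0 kcal/mol at B3LYP-D3(BJ)/def2-SVP in the gas phase, in electronic energy, above the minimum at the reactant end of the path. With the basis set changed, the same saddle point stands at a barrier of 3.9 kcal/mol at B3LYP-D3(BJ)/def2-TZVP//B3LYP-D3(BJ)/def2-SVP in the gas phase, in electronic energy, above the minimum at the reactant end of the path. With the functional changed, the calculation has a barrier of 0.8 kcal/mol at PBE0-D3(BJ)/def2-SVP//B3LYP-D3(BJ)/def2-SVP in the gas phase, in electronic energy, above the minimum at the reactant end of the path. The third single point comes to a barrier of 4.3 kcal/mol at M06-2X/6-311+G(d,p)//B3LYP-D3(BJ)/def2-SVP in the gas phase, in electronic energy, above the minimum at the reactant end of the path. The fourth comes to a barrier of 4.1 kcal/mol at ωB97X-D/def2-TZVP//B3LYP-D3(BJ)/def2-SVP in the gas phase, in electronic energy, above the minimum at the reactant end of the path.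

Now the two ends of the path, the charged reactant `C=[N+](C)[CH-]/C(C)=C(\C)OC` and the neutral product `C=C(OC)/C(C)=C\N(C)C`. The step between these minima has a -26.1 kcal/mol reaction energy at B3LYP-D3(BJ)/def2-SVP in the gas phase, in electronic energy, between the minima at the two ends of the path. Single points on the same minima give a -25.6 kcal/mol reaction energy at B3LYP-D3(BJ)/def2-TZVP//B3LYP-D3(BJ)/def2-SVP in the gas phase, in electronic energy, between the minima at the two ends of the path and a -26.1 kcal/mol reaction energy at PBE0-D3(BJ)/def2-SVP//B3LYP-D3(BJ)/def2-SVP in the gas phase, in electronic energy, between the minima at the two ends of the path. The remaining two levels give a -29.4 kcal/mol reaction energy at M06-2X/6-311+G(d,p)//B3LYP-D3(BJ)/def2-SVP in the gas phase, in electronic energy, between the minima at the two ends of the path and a -29.2 kcal/mol reaction energy at ωB97X-D/def2-TZVP//B3LYP-D3(BJ)/def2-SVP in the gas phase, in electronic energy, between the minima at the two ends of the path.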